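Two bonds have to be made in `C[C:6]1=[N+:7]([O-:9])CCC1.C[N:2]=[CH2:1]>>C[C@:6]12CCC[N:7]1[O:9][N:2](C)[CH2:1]2`: C6-C1 and O9-N2. No bond is drawn as breaking. C6-N7 drops to a single bond, and C1-N2 drops to a single bond. C6 carries the methyl group and stands in the ring beside N7, which bears O9. C1 is the methylene end of the partner, and N2 bears that partner's methyl group. In the product, O9 links N7 to N2, and C1 links N2 to C6.

As drawn, from left to right, this step is a 1,3-dipolar cycloaddition of a nitrone to an imine. This way round is computed here as a rival to the other one; whether partners of these two kinds take it in an experiment is not said here.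

The transition state between these two ends is endo. How high is its barrier, and how many numbers can that one saddle point carry? For everything that comes now, barriers are counted from the separated molecules; unless something else is named they are given in electronic energy, in the gas phase, at ωB97M-V/def2-TZVP//B3LYP-D3(BJ)/def2-SVP. In the calculation the saddle point carries a barrier in electronic energy above the separated molecules at ωB97M-V/def2-TZVP//B3LYP-D3(BJ)/def2-SVP in the gas phase that comes to 26.8 kcal/mol.

What happens once the vibrations enter through their zero-point term? The step now shows a barrier in electronic energy with zero-point energy above the separated molecules at ωB97M-V/def2-TZVP//B3LYP-D3(BJ)/def2-SVP in the gas phase that comes to 28.7 kcal/mol.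

Which value belongs to the enthalpy? Here the calculation arrives at a barrier in enthalpy above the separated molecules at ωB97M-V/def2-TZVP//B3LYP-D3(BJ)/def2-SVP in the gas phase that comes to 27.7 kcal/mol.

What does the free energy make of the same saddle point? Its first form is a barrier in free energy (harmonic, 1 atm) above the separated molecules at ωB97M-V/def2-TZVP//B3LYP-D3(BJ)/def2-SVP in the gas phase that comes to 41.8 kcal/mol. The other treatment of the low modes yields a barrier in free energy (low modes after Grimme, 1 atm) above the separated molecules at ωB97M-V/def2-TZVP//B3LYP-D3(BJ)/def2-SVP in the gas phase that comes to 42.0 kcal/mol.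

One choice remains open for these free energies. The standard state of a free energy is the fixed pressure or, for dissolved molecules, the fixed concentration at which every species is counted. With the reference changed, the step carries a barrier in free energy (harmonic, 1 M) above the separated molecules at ωB97M-V/def2-TZVP//B3LYP-D3(BJ)/def2-SVP in the gas phase that comes to 39.9 kcal/mol. Its counterpart for the low modes is a barrier in free energy (low modes after Grimme, 1 M) above the separated molecules at ωB97M-V/def2-TZVP//B3LYP-D3(BJ)/def2-SVP in the gas phase that comes to 40.1 kcal/mol.

What if the geometries stay as they are and only the method for the energy changes? Set side by side, on the geometries optimised at B3LYP-D3(BJ)/def2-SVP, the saddle point's and those of the minima on both sides, the barrier in electronic energy above the separated molecules in the gas phase comes to 20.9 kcal/mol at B3LYP-D3(BJ)/def2-SVP, 21.0 kcal/mol at B3LYP-D3(BJ)/6-31G(d), 26.5 kcal/mol at M06-2X/6-311+G(d,p), 28.9 kcal/mol at M06-2X/def2-TZVP and 26.8 kcal/mol at ωB97M-V/def2-TZVP.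

How does each of these stand against the level of the geometries themselves? Taking the levels in turn, in electronic energy in the gas phase, the change from B3LYP-D3(BJ)/def2-SVP to B3LYP-D3(BJ)/6-31G(d)//B3LYP-D3(BJ)/def2-SVP moves the barrier, counted from the separated molecules, by 0.1 kcal/mol, which counts as about the same. Next, in electronic energy in the gas phase, the change from B3LYP-D3(BJ)/def2-SVP to M06-2X/6-311+G(d,p)//B3LYP-D3(BJ)/def2-SVP raises the barrier, counted from the separated molecules, by 5.6 kcal/mol. Then, in electronic energy in the gas phase, the change from B3LYP-D3(BJ)/def2-SVP to M06-2X/def2-TZVP//B3LYP-D3(BJ)/def2-SVP raises the barrier, counted from the separated molecules, by 8.0 kcal/mol.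

Where does the step lead? The step has an 18.6 kcal/mol reaction energy in electronic energy between the minima at the two ends of the path at B3LYP-D3(BJ)/def2-SVP in the gas phase. It also shows an 11.4 kcal/mol reaction energy in electronic energy between the minima at the two ends of the path at ωB97M-V/def2-TZVP//B3LYP-D3(BJ)/def2-SVP in the gas phase.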